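Consider `C[N:8]1C[C@H:6]1[C:9]#N>>C[N+:8]1([C:9]#N)C[CH-:6]1`, treated at B3LYP-D3(BJ)/def2-SVP in the gas phase. What is the barrier as electronic energy, counted from the minimum at the reactant end of the path? How long is each forming or breaking bond at the transition state?

Which bonds change? In `C[N:8]1C[C@H:6]1[C:9]#N` the cyano carbon C9 hangs on ring carbon C6, and C6 is bonded to ring nitrogen N8. In `C[N+:8]1([C:9]#N)[CH-:6]C1` C9 sits on N8, which bears a formal positive charge, while C6 bears a formal negative charge. So N8-C9 forms and C6-C9 breaks.

What kind of transition state is this? The cyano group moves between neighbouring atoms, so N8, C6 and C9 make a ring of three atoms.

Does the shift pass through an intermediate? At this level the path runs in one stage.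

Which bond has come further at the saddle point? The calculation gives this: at the transition state N8-C9 is further along than C6-C9, and N8-C9 has come 85% of the way from its reactant to its product Wiberg bond order at the transition state.

Where on the path does the saddle point lie? At this level the transition state is late.

What does the product cost? This level gives a reaction energy of 69.9 kcal/mol in electronic energy between the minima at the two ends of the path.

To sum up, the barrier is 81.1 kcal/mol in electronic energy, counted from the reactant, at B3LYP-D3(BJ)/def2-SVP in the gas phase. At the saddle point N8-C9 is 1.41 Å and C6-C9 is 1.89 Å.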